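Reading the groups at the reacting atoms straight off the drawing, for my own later use: `C1CC[CH:9]=[N+:3]([O-:2])C1.C[N:1]=[CH2:4]>>C[N:1]1[C@H:9]2CCCC[N:3]2[O:2][CH2:4]1`. As drawn, from left to right, this step is a 1,3-dipolar cycloaddition of a nitrone to an imine.

The nitrone, `C1CC[CH:9]=[N+:3]([O-:2])C1`, is a six-membered ring of five carbons and N3. N3 carries the formal plus charge, and O2, attached to N3 outside the ring, carries the formal minus charge. C9 is double-bonded to N3 and bears one hydrogen and a ring methylene. N3 has a second ring methylene as its other carbon neighbour.

The imine, `C[N:1]=[CH2:4]`, is a small open-chain molecule with no formal charges. N1 carries a methyl group and is double-bonded to C4, and C4 is a methylene end with two hydrogens.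

So the carbon groups at the reacting atoms are the methyl group on N1 and the ring methylenes on C9 and N3, while C4 has hydrogens alone.

The atoms pair up like this: C9 of the nitrone with N1 of the imine, and O2 of the nitrone with C4 of the imine. Two bonds form, C9-N1 and O2-C4. C9-N3 drops to a single bond, and N1-C4 drops to a single bond. At the saddle point the reacting atoms form a ring of five atoms, exo.

New in the product, `C[N:1]1[CH2:4][O:2][N:3]2CCCC[C@H:9]12`, is a five-membered ring of N1, C4, O2, N3 and C9, sharing C9 and N3 with the six-membered ring. C9 now bears N1, N3, a ring carbon and one hydrogen, and it is a stereocentre as drawn. C4 now bears O2, N1 and two hydrogens. The formal charges are gone.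

Barriers from the separated molecules, in electronic energy, in the gas phase, on geometries optimised at B3LYP-D3(BJ)/def2-SVP. +2.8 kcal/mol: by so much this step's barrier moves from B3LYP-D3(BJ)/def2-SVP, 4.9 kcal/mol, to ωB97M-V/def2-TZVP, 7.7 kcal/mol. Of its class 47 steps are computed alike: for them that move has a median of +3.1 kcal/mol, and eight of ten lie between +2.1 kcal/mol and +4.1 kcal/mol: this step lies inside that span. What to allow for on a next step of this class computed alike: 1.0 kcal/mol around the barrier at B3LYP-D3(BJ)/def2-SVP with the class's median added, as in eight of ten or more of these steps. For this step too the sum came within the allowance: 8.0 kcal/mol, 0.3 kcal/mol from its barrier at ωB97M-V/def2-TZVP; with nothing added the two barriers lie 2.8 kcal/mol apart; this step is one of the 47 steps counted.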